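I begin with the drawn structures: `COc1ccc(cc1)NS(=O)(=O)/[CH:7]=[CH:8]/c1ccccc1Cl.[CH:6]1C[CH:2]=[CH:1][CH:4]=1>>COc1ccc(NS(=O)([C@@H:7]2[C@@H:2]3C[C@H:6]([C@H:8]2c2c(Cl)cccc2)[CH:4]=[CH:1]3)=O)cc1`

I read the left side. The substrate has an alkene between C7 and C8. C7 bears the sulfonyl group. The sulfur also holds a nitrogen, and that nitrogen carries a ring with a methoxy group para to it. C8 bears a benzene ring with a chlorine ortho to the point of attachment. The cyclopentadiene is a five-membered ring. Its double bonds are C6-C4 and C1-C2, with C4-C1 between them. One methylene carbon closes the ring between C6 and C2.

Now I commit to what the drawing demands. C8-C6 forms. C7-C2 forms. C7-C8 becomes single. C6-C4 and C1-C2 each drop to a single bond. C4-C1 becomes double. In the product, the methylene carbon bridges C6 and C2.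

This is a Diels-Alder reaction.

I have two questions. What is the barrier, and how long are the new bonds at the transition state? A forecaster tackled both blind. The forecaster saw the structures, the bonds that change, the method and what was asked, and no number.

The forecaster reasoned that the ring locks the diene in its reactive shape. That should help the step. The forecaster expected only moderate activation from the sulfonyl group, which was thought to conjugate with the alkene less well than a carbonyl, cyano or nitro group. The aryl group on C8 was expected to work against the step. The forecaster argued that its conjugation with the alkene would be lost. The ortho chlorine should also twist that ring. The forecaster reasoned that a substituent on each alkene carbon would work against the step too. The forecaster also thought that some contact between the two partners would be lost at the transition state, and that this should add to the barrier. The forecaster judged these effects together and committed to one value.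

For the lengths, the forecaster expected both new bonds to form in one step, but at unequal distances. The forecaster reasoned that the sulfonyl group would make C8 the electrophilic end. It reasoned that negative charge building on C7 would be stabilised next to sulfur. C8-C6 should therefore be the shorter of the two. Against this, the forecaster argued that the aryl group could stabilise developing character at C8 and hinder close approach there. The imbalance should therefore stay moderate.

I stop there and open the calculation.

A neural network potential named OrbMol v2 provided both geometries and energies. The potential mimics ωB97M-V/def2-TZVPD. A small network trained on like steps at the potential's target DFT level corrected both geometries and energies.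

The zero is the two partners' complex, in gas-phase electronic energy.

First, the height. The computation returns a barrier of 20.3 kcal/mol. The blind forecast of 21.0 kcal/mol for the barrier proved 0.7 kcal/mol too high. A single conformer and arrangement of the partners was followed, and a lower one may exist.

For the step as a whole I note a -23.3 kcal/mol reaction energy between the two end minima. The new bonds stand at a C8-C6 distance of 1.57 Å at the path's product end and a C7-C2 distance of 1.56 Å at the end of the path.

Now I go to the transition state itself. Charges and Wiberg bond orders are from GFN2-xTB. The new bonds show a C8-C6 bond order of 0.27 at the transition state and a C7-C2 bond order of 0.33. The substrate's alkene shows a C7-C8 bond order of 1.48. The cyclopentadiene shows a C6-C4 bond order of 1.49, a C4-C1 bond order of 1.39 and a C1-C2 bond order of 1.46.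

That leaves the distances. How long is C8-C6? The computed structure has a C8-C6 length of 2.27 Å in the transition state. The guess of 2.13 Å for C8-C6 lay 0.14 Å too short.

Now the other new bond. I read a C7-C2 distance of 2.19 Å at the transition state. The guess of 2.36 Å for C7-C2 ended up 0.17 Å too long. The guess that C8-C6 would be the shorter of the two did not hold. The sulfonyl group on the alkene lies away from the diene (exo), and the other approach is not told here.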